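Take the reacting atoms of this pair and ask what each one carries, as you can read it from the drawing: `[CH2:6]=[O+:9][O-:1].CC(=O)O[C:3]1=[CH:5]CCC1>>CC(=O)O[C@@:3]12CCC[C@@H:5]1[CH2:6][O:9][O:1]2`. What stands on C3? It carries an acetoxy group, joined through the ester oxygen, and it is bonded to a ring methylene. C5, its partner across the double bond, carries one hydrogen and a ring methylene of its own. The second molecule, `CC(=O)OC1=CCCC1`, is a cyclopentene: five ring atoms, one of them bearing the acetoxy group, and the three methylenes of the ring carry no further group. And the other molecule, `[CH2:6]=[O+:9][O-:1]`? C6 is a bare methylene end, with two hydrogens and O9 as its only neighbours. O9 is the middle atom of the three, drawn with the positive charge, and O1 is the terminal oxygen, drawn with the negative charge.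

As drawn, from left to right, this step is a 1,3-dipolar cycloaddition of a carbonyl oxide to an alkene. The ring that holds the reacting double bond sits under the dipole's middle atom, and the group on that ring's reacting carbon points away from that atom.

What has to change? Two bonds form. C6-C5 joins the methylene end of the dipole to the alkene carbon that bears the hydrogen, and O1-C3 joins the terminal oxygen to the alkene carbon that bears the acetoxy group. C6-O9 drops to a single bond, and C5-C3 drops to a single bond. Does any link between atoms come apart? None does: C6 stays on O9, O9 stays on O1, and C3 stays on C5. The formal charges on O9 and O1 are gone in the product, `CC(=O)O[C@@]12CCC[C@@H]1COO2`.

Where does the acetoxy group end up? It stays on C3, which now holds O1, C5 and its ring methylene as well, and so carries no hydrogen. C5 keeps its hydrogen and now bears C6. The new ring of the product runs through C3, C5, C6, O9 and O1, with the two oxygens adjacent, and it shares C5-C3 with the carbocycle. Both C3 and C5 are stereocentres as drawn.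

A path was traced from the saddle point down to both ends. How far have the two forming bonds come at that saddle point, and where does this step stand among its like?

A bond's progress is the share made of its change in Wiberg bond order from end to end of the path; the energies, electronic, in the gas phase, at B3LYP-D3(BJ)/def2-SVP, count from the complex of the two partners. The barrier comes to 1.2 kcal/mol, the reaction energy to -60.7 kcal/mol. At the saddle point C6-C5 measures 2.44 Å (bond order 0.21) and O1-C3 measures 2.46 Å (bond order 0.13). There the two forming bonds have come 14% of their way on the mean; in its class, 105 steps computed alike, the median is 21% and eight of ten lie between 18% and 28%: this step lies under the lower end of that span. Cut in two at their median reaction energy, -52.4 kcal/mol, these steps part so: the more downhill half has its saddle points at a median of 20%, the other half at 25%: in this class the bonds have come less far at the saddle points of the more downhill steps; this step is of the more downhill half. Three classes, computed alike and ordered by their median reaction energies, each with that median and, behind it, the median of how far the bonds have come at its saddle points: this step's class, 105 steps: -52.4 kcal/mol, 21%; a concerted [3,3] rearrangement of an O-allylic thiono compound to the S-allylic thiolo compound, 205 steps: -11.7 kcal/mol, 42%; a loss of carbon dioxide from a 1,3,4-oxadiazol-2(3H)-one to a nitrile imine, 98 steps: +38.4 kcal/mol, 69%. On a next step of this step's class allow for 7 points to either side of the class's median: eight of ten or more of its steps lie within that; less far the more downhill that next step is.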